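`FC(F)(F)[C@H]1C[C@H:2]2[CH:6]=[N:3][C@@H:8]1[N:1]=[N:4]2>>FC(F)(F)[C@H]1C[CH:2]=[CH:6][N:3]=[CH:8]1.[N:4]#[N:1]`

`C1C[C@H:8]2[N:1]=[N:4][C@@H:2]1[CH:6]=[N:3]2>>C1C[CH:8]=[N:3][CH:6]=[CH:2]1.[N:4]#[N:1]`

The pair shown is made of two reactions of a single class: each time, from left to right as drawn, a retro-Diels-Alder loss of dinitrogen from the bridged adduct of an azine and an alkene or allene.

The single change between the two structures is one substituent: a trifluoromethyl group in the trifluoromethyl member, a hydrogen atom in the hydrogen member. On the left-hand side of each reaction stands one bicyclic molecule, with bridgeheads C2 and C8 linked through C6 and N3, through N1 and N4, and through two saturated carbons. On the right-hand side stand two molecules: dinitrogen, and a six-membered ring with one nitrogen atom. The same bonds change in both members. C2-N4 breaks and N1-C8 breaks, and these two bonds are gone from the right-hand side. C2-C6 rises to a double bond, and C8-N3 rises to a double bond. N4-N1 gains a third bond and stands as the triple bond of dinitrogen. N3-C6 drops to a single bond. The changed group sits on neither of the atoms whose bonds change. On the left-hand side it stands on the saturated carbon bonded to C8, next to that bridgehead, and the other saturated carbon, a methylene, is bonded to C2. On the right-hand side it stands on the same carbon, next to C8 of the C8-N3 double bond. In the hydrogen member that carbon is a methylene.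

Reaction energies are ranked with their signs, the more negative being the lower, and not ranked at 1.0 kcal/mol or less apart; structures are not part of the comparison: reactants and products are those of B3LYP-D3(BJ)/def2-SVP, and so are the harmonic frequencies; right-hand side less left-hand side, taken between the separate, relaxed molecules of the two sides: that is either member's reaction energy; only the kind of energy changes; level and medium stay B3LYP-D3(BJ)/def2-SVP and the gas phase; free energy is meant at 298.15 K, with each molecule as an ideal gas at 1 atm; two product molecules have more free motion than the one reactant had, and only the free energy counts that gain of entropy. The reaction energies in electronic energy are -31.5 kcal/mol (the trifluoromethyl member) and -30.2 kcal/mol (the hydrogen member); the two differ by 1.3 kcal/mol, with the trifluoromethyl member the lower. In free energy the reaction energy of the trifluoromethyl member is -47.1 kcal/mol and that of the hydrogen member -45.6 kcal/mol: a difference of 1.5 kcal/mol, and the trifluoromethyl member lies lower. Subtracting the trifluoromethyl member's reaction energy from the hydrogen member's gives the energy of a formal exchange: the hydrogen member's reaction forwards, the trifluoromethyl member's backwards. As the kind of energy changes, the trifluoromethyl member's reaction energy shifts by -15.6 kcal/mol, the hydrogen member's by -15.4 kcal/mol; with its sign, the difference is +1.3 kcal/mol before and +1.5 kcal/mol after the change, 0.2 kcal/mol apart. For this class the count runs over 416 pairs, which draw on 385 reactions: one reaction energy shifts by 15.3 kcal/mol and a pair's difference by 0.2 kcal/mol (median sizes); in eight pairs out of ten the difference changes by 0.4 kcal/mol at most; a lower member can be named in electronic energy in 191 pairs: in free energy the same member is lower in 174, the other in none, and the call is too close in 17; the pairs counted for the class include this pair. If a pair is a new one of this class, take the difference in free energy to be its value in electronic energy: within 0.4 kcal/mol of that value eight times out of ten; the ranking is kept in 174 of 191 ranked pairs; single reaction energies are shifted at least twice as much, 15.3 kcal/mol against 0.2 kcal/mol in the median; agreement between the two settings is counted; the accuracy of the harmonic treatment is a separate matter. Carried over unchanged, this pair's difference would be off by 0.2 kcal/mol, within the 0.4 kcal/mol allowed; the ranking is the same both times: the trifluoromethyl member lies lower in electronic energy and in free energy.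

How often such an estimate holds was counted on some computed cases of the class; for further cases it may hold less often.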